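`CC[C@@:1]1(c2ccc(Br)cc2)[CH2:7][C:4](=O)[O:2]1`

As drawn, C1 of the reactant `CC[C@@:1]1(c2ccc(Br)cc2)[CH2:7][C:4](=O)[O:2]1` carries an ethyl group and a para-bromophenyl group, its neighbour C7 is a methylene carbon, and C4 is the carbonyl carbon of the lactone. The product side holds two molecules, the alkene `CC[C:1](c1ccc(Br)cc1)=[CH2:7]` and carbon dioxide `O=[C:4]=[O:2]`. The step drawn here, read from left to right, is a loss of carbon dioxide from a beta-lactone ([2+2] cycloreversion to an alkene).

The reactant is a single molecule whose four-membered ring runs through C1, C7, C4 and O2, with a carbonyl oxygen outside the ring on C4. Two ring bonds break, C7-C4 and C1-O2, and neither product contains a ring made of these atoms. No pair of atoms that stood apart in the reactant is bonded on the product side. C7-C1, a single bond in the reactant, rises to a double bond in the alkene. O2-C4 likewise rises to a double bond, and C4 ends up bonded to oxygen alone, as the central carbon of carbon dioxide. C1 is a stereocentre in the reactant; in the alkene it is a doubly bonded carbon and no stereocentre. The new double bond at C1 stands directly on the bromophenyl ring.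

The energies are electronic, in the gas phase; a reaction energy is the difference between the separate, relaxed molecules of the two sides; the two levels differ in how the energy is computed, not in the structures: the geometries are those of B3LYP-D3(BJ)/def2-SVP. From B3LYP-D3(BJ)/def2-SVP to ωB97M-V/def2-TZVP this step's reaction energy goes from -7.5 kcal/mol to -6.3 kcal/mol; the shift is +1.2 kcal/mol. Among the 172 steps counted for this class, the shift has its median at +1.2 kcal/mol; +0.3 kcal/mol to +1.7 kcal/mol holds eight of ten; among those counted, this step lies inside that span. On a further step of the class, add 1.2 kcal/mol to its reaction energy at B3LYP-D3(BJ)/def2-SVP to estimate the one at ωB97M-V/def2-TZVP; 0.9 kcal/mol is the margin, as far as that span reaches from the median; such a margin covers the move from one level to the other and says nothing of the error left at the second. Worked on this step, -7.5 kcal/mol plus 1.2 kcal/mol makes -6.3 kcal/mol: the value at ωB97M-V/def2-TZVP, to the tenth.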